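What really happens, atom by atom, when this pyridine ring meets this bromoketone?

Good question, and we can take it slowly, because the drawing already answers part of it. Start at the reactant end of the path, with the reaction as drawn: `Clc1cc[n:8]cc1.CC(=O)[CH2:9][Br:1]>>CC(=O)[CH2:9][n+:8]1ccc(Cl)cc1.[Br-:1]`. On the left stands a six-membered ring of five carbons and the nitrogen N8, with a chlorine on the ring carbon opposite N8. Beside it stands a ketone. Its carbon C9 holds two hydrogens and lies between the carbonyl carbon and the bromine Br1.

Now read the right-hand side. N8 has gained a third neighbour, C9, and carries a formal positive charge. Br1 stands alone as bromide, with a negative charge. The two charges cancel, as the two neutral molecules on the left require. C9 keeps its carbonyl carbon and its two hydrogens and exchanges Br1 for N8. The chlorine, the methyl group and the carbonyl group appear on both sides as they were. So two bonds change: N8-C9 forms, and C9-Br1 breaks.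

As drawn, from left to right, this step is a Menshutkin-type alkylation of an azine or azole at nitrogen by an alkyl halide.

The drawing leaves open how high the path runs and where its highest point stands. For those we turn to the calculation, and along the path the bonds change in one stage. Two conventions will help us read it. Unless something else is named, an energy here is an electronic energy at B3LYP-D3(BJ)/ma-def2-SVP (with p functions on hydrogen) in a conductor-like polarizable continuum model of acetonitrile and a barrier is counted from the complex of the two partners; the geometries were optimised in that medium too. Bond orders are Wiberg bond orders in the IAO basis.

Now look at two distances, the one from N8 to C9 and the one from C9 to Br1. The point at 5% of the stretch of the path in which the bonds change has an electronic energy at B3LYP-D3(BJ)/ma-def2-SVP (with p functions on hydrogen) in a conductor-like polarizable continuum model of acetonitrile of 4.0 kcal/mol above the complex of the two partners, with 2.49 Å for N8-C9 (bond order 0.06), 2.07 Å for C9-Br1 (0.86).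

Where does the transition state lie? 42% of the stretch of the path in which the bonds change lies before the transition state.

And where does it stand by the change in bond order? At the transition state the two forming and breaking bonds stand, on average, at 40% of their change in bond order; under 40% counts as early and over 60% as late, so it is central; the per cent of the stretch measures something else, the place on the way.

How high is that transition state? The calculation finds a barrier that comes to 10.7 kcal/mol above the complex of the two partners, in electronic energy at B3LYP-D3(BJ)/ma-def2-SVP (with p functions on hydrogen) in a conductor-like polarizable continuum model of acetonitrile. Beside it stands a barrier that comes to 16.3 kcal/mol above the complex of the two partners, in electronic energy at ωB97M-V/def2-TZVP//B3LYP-D3(BJ)/ma-def2-SVP (with p functions on hydrogen) in a conductor-like polarizable continuum model of acetonitrile.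

Now go on to the close of the stretch, and look again at N8, C9 and Br1. The point at 100% of the stretch of the path in which the bonds change has an electronic energy at B3LYP-D3(BJ)/ma-def2-SVP (with p functions on hydrogen) in a conductor-like polarizable continuum model of acetonitrile of 12.4 kcal/mol below the complex of the two partners, with 1.55 Å for N8-C9 (bond order 0.89), 2.95 Å for C9-Br1 (0.04). At 100% of that stretch the path is not yet at its end: the energy there lies 11.0 kcal/mol above the minimum at the product end of the path. Over the whole path the calculation gives a reaction energy that comes to -23.4 kcal/mol between the minima at the two ends of the path, in electronic energy at B3LYP-D3(BJ)/ma-def2-SVP (with p functions on hydrogen) in a conductor-like polarizable continuum model of acetonitrile.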